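Notes to self, one step, one molecule in and one out: `CC/[N:9]=[C:4](\C)[O:6][C:7](C)=O>>CC[N:9]([C:4](C)=[O:6])[C:7](C)=O`. Start with what sits on the reacting atoms of the reactant. N9 carries an ethyl group and is double-bonded to C4. C4 carries a methyl group and, as its third neighbour, O6. O6 links C4 to C7, and C7 is the carbonyl carbon of an acetyl group, with a methyl group and an unlabelled carbonyl oxygen of its own. So the reactant is an open-chain isoimide: the acetyl group sits on oxygen, and the nitrogen carries no acyl group yet. The step drawn here, read from left to right, is a Mumm rearrangement.

Reading the labels across the arrow, no atom is gained or lost; the connections are what differ. The acetyl group passes from O6 to N9: N9-C7 forms and O6-C7 breaks. The other two changes lie around C4: C4-O6 rises to a double bond and C4-N9 drops to a single bond. The ethyl group on N9, the methyl group on C4, and the methyl group and carbonyl oxygen on C7 keep their bonds as drawn. N9 and O6 are both bonded to C4, so the acetyl group passes between two neighbours of one carbon. The product is an open-chain imide: N9 now bears three carbons, namely the ethyl carbon, C4 and C7, and C4 now bears O6 as a carbonyl oxygen.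

Counted from the reactant at its lowest located minimum: electronic energies, gas phase, geometries from B3LYP-D3(BJ)/def2-SVP throughout. At M06-2X/def2-TZVP this step's barrier is 22.4 kcal/mol, at ωB97M-V/def2-TZVP 20.0 kcal/mol: a move by -2.4 kcal/mol. In its class, 52 steps computed alike, the same change comes to -2.5 kcal/mol in the median and to between -2.9 kcal/mol and -2.1 kcal/mol in eight of ten: this step lies inside that span. In eight of ten or more of these steps the class's median, added to the barrier at M06-2X/def2-TZVP, gave the barrier at ωB97M-V/def2-TZVP to within 0.4 kcal/mol: on a next step of the class computed alike allow for that much. For this step the sum is 19.9 kcal/mol and the barrier at ωB97M-V/def2-TZVP 20.0 kcal/mol: 0.1 kcal/mol apart, within the allowance; taken as it is, the barrier at M06-2X/def2-TZVP misses that at ωB97M-V/def2-TZVP by 2.4 kcal/mol; this step is one of the 52 steps counted.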